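`[BH3-:5][NH3+:7].Clc1ccccc1[CH:4]=[O:9]>>[BH2:5][NH2:7].Clc1ccccc1[CH2:4][OH:9]`

`[BH3-:5][NH3+:7].Fc1cccc([CH:4]=[O:9])c1>>[BH2:5][NH2:7].Fc1cccc([CH2:4][OH:9])c1`

The pair shown is made of two reactions of a single class: from left to right as drawn, a transfer of two hydrogens from an amine borane to a carbonyl group each time.

A single change separates the two: the aldehyde of the 2-chlorophenyl member carries a chlorine atom on its benzene ring, and the aldehyde of the 3-fluorophenyl member carries a fluorine atom at another ring position. The left-hand side of each reaction holds two molecules, the amine borane and that aldehyde. The amine borane has a negative formal charge on B5 and a positive one on N7, and the aldehyde has its carbonyl group between C4 and O9. The right-hand side also holds two molecules: a neutral molecule of B5 and N7, with neither formal charge, and the alcohol of the same ring. For both reactions, the right-hand side has two new bonds, H7-O9 and H5-C4, and the bonds H7-N7 and B5-H5 are gone. C4-O9 drops to a single bond. The varied group is the halogen-bearing phenyl ring, and on each side it is bonded directly to C4, an atom whose bonds change. In the 2-chlorophenyl member, the chlorine atom stands on the ring carbon next to the one bonded to C4. In the 3-fluorophenyl member, the fluorine atom stands one ring carbon beyond that position. Each halogen occupies the same ring position on the right-hand side as on the left.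

The same structures, those optimised at B3LYP-D3(BJ)/def2-SVP, are used at both levels; one definition serves both members: right-hand side less left-hand side, taken between the separate, relaxed molecules of the two sides; only the level changes; the reaction energies stay electronic and in the gas phase; which member has the lower, that is the more negative, reaction energy is said only for differences above 1.0 kcal/mol.

The 2-chlorophenyl member's reaction energy at B3LYP-D3(BJ)/def2-SVP amounts to -19.8 kcal/mol, the 3-fluorophenyl member's to -18.4 kcal/mol; the two differ by 1.4 kcal/mol, with the 2-chlorophenyl member the lower.

The 2-chlorophenyl member has a reaction energy of -22.9 kcal/mol at ωB97M-V/def2-TZVP, the 3-fluorophenyl member one of -21.3 kcal/mol: the 2-chlorophenyl member is lower in reaction energy by 1.6 kcal/mol.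

The 3-fluorophenyl member's reaction energy less the 2-chlorophenyl member's equals the energy of an exchange on paper, in which the 3-fluorophenyl member's reaction runs forwards and the 2-chlorophenyl member's backwards.

Putting ωB97M-V/def2-TZVP in place of B3LYP-D3(BJ)/def2-SVP shifts the 2-chlorophenyl member's reaction energy by -3.1 kcal/mol and the 3-fluorophenyl member's by -2.9 kcal/mol; with its sign, the difference is +1.4 kcal/mol before and +1.6 kcal/mol after the change, 0.2 kcal/mol apart.

From 249 reactions of this class 271 pairs were formed and counted: signs aside, the median is 1.7 kcal/mol for a reaction energy's shift and 0.5 kcal/mol for a difference's change, and 1.3 kcal/mol bounds the change in eight pairs out of ten; 198 pairs can be ranked at B3LYP-D3(BJ)/def2-SVP, and at ωB97M-V/def2-TZVP the ranking is unchanged in 183, reversed in none and lost, as too close, in 15; that count includes this pair.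

If a further pair from the class is to be judged, the difference at ωB97M-V/def2-TZVP can be put equal to the one at B3LYP-D3(BJ)/def2-SVP, a rule that is off by 1.3 kcal/mol or less eight times out of ten; in 183 of the 198 ranked pairs the lower member stays the same; single reaction energies are shifted at least twice as much, 1.7 kcal/mol against 0.5 kcal/mol in the median; what is measured is the change of level, not the error of either level.

This pair's own difference changes by 0.2 kcal/mol between the two settings, within the rule's 1.3 kcal/mol; at B3LYP-D3(BJ)/def2-SVP as at ωB97M-V/def2-TZVP, the lower reaction energy belongs to the 2-chlorophenyl member.

How often such an estimate holds was counted on some computed cases of the class; for further cases it may hold less often.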